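I begin with the frontier orbitals, and for that the two molecules need names. Partner A is `N#CC[C:4](=[C:1]=O)CC#N`, which bears C1 and C4, and partner B is `[CH:7]#[C:9]OC`, which bears C7 and C9. Partner B has the HOMO of partner B at -6.6 eV at B3LYP-D3(BJ)/def2-SVP and the LUMO of partner B at 1.3 eV at B3LYP-D3(BJ)/def2-SVP. Partner A has the HOMO of partner A at -7.4 eV at B3LYP-D3(BJ)/def2-SVP and the LUMO of partner A at -2.2 eV at B3LYP-D3(BJ)/def2-SVP. I set the two possible crossings side by side. The gap from the HOMO of partner A to the LUMO of partner B at B3LYP-D3(BJ)/def2-SVP, 8.7 eV, is larger than the gap from the HOMO of partner B to the LUMO of partner A at B3LYP-D3(BJ)/def2-SVP, 4.4 eV.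

Now I read the whole drawing: `N#CC[C:4](CC#N)=[C:1]=O.CO[C:9]#[CH:7]>>CO[C:9]1=[CH:7][C:4](CC#N)(CC#N)[C:1]1=O`. As drawn, from left to right, this step is a [2+2] cycloaddition of a ketene with an alkyne to a cyclobutenone.

I list the changes. Two bonds form: C4-C7 and C1-C9. C4-C1 drops to a single bond. C9-C7 is drawn triple on the left and double on the right. The product holds a four-membered ring. I check the substituents next. C4 carries two cyanomethyl groups. C1 carries the oxygen. C9 carries the methoxy group, and C7 carries a hydrogen. The cyano groups stay as drawn on both sides.

So I have questions. Do the two new bonds grow in step? Which partner gives electrons? What does the bending cost? How high is the climb?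

I go to the saddle point, which has a single imaginary frequency of 112i cm-1. Its geometry shows 2.73 Å for C4-C7 and 1.68 Å for C1-C9 at the transition state. I need a measure of bonding as well. The bond orders are of Wiberg's kind, in the IAO basis and the charges are IAO charges, at B3LYP-D3(BJ)/def2-SVP. I read a bond order of 0.19 for C4-C7 at the transition state and a bond order of 0.61 for C1-C9. At the transition state, C1-C9 is further along than C4-C7. In terms of progress, C4-C7 stands at 19% of its change in bond order at the transition state, and C1-C9 stands at 62% of its change in bond order. I place the point on the path now. This is a central transition state, and on average the two forming bonds stand at 40% of their change in bond order at the transition state.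

Next, the electrons. Partner B has given up 0.30 e of charge at the transition state, and partner A has taken up 0.30 e of charge at the transition state.

I am ready for energies. What follows is free energy (harmonic, 1 atm) at M06-2X/def2-TZVP on geometries from B3LYP-D3(BJ)/def2-SVP in the gas phase, with each barrier counted from the separated molecules, wherever nothing else is named. I take the bending cost in its own terms: the 32.0 kcal/mol of electronic energy to distort partner A, the 10.9 kcal/mol of electronic energy to distort partner B and the electronic interaction energy of -27.8 kcal/mol between them add up to the barrier of 15.1 kcal/mol in electronic energy above the separated molecules at B3LYP-D3(BJ)/def2-SVP in the gas phase.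

I come to the climb itself. The calculation gives a barrier of 36.7 kcal/mol above the separated molecules, in free energy (harmonic, 1 atm) at M06-2X/def2-TZVP//B3LYP-D3(BJ)/def2-SVP in the gas phase. Where does the step end? I close with a -35.7 kcal/mol reaction energy between the separate, relaxed molecules of the two sides, in free energy (harmonic, 1 atm) at M06-2X/def2-TZVP//B3LYP-D3(BJ)/def2-SVP in the gas phase.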